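`Oc1ccc([C:2]([CH2:5][CH2:8][CH:3]=[CH2:6])=[CH2:4])cc1`

The reacting atoms lie on a chain of six carbons, with a para-hydroxyphenyl group on C2, the one branch point, and nothing but hydrogen on the other five: `Oc1ccc([C:2]([CH2:5][CH2:8][CH:3]=[CH2:6])=[CH2:4])cc1>>Oc1ccc([C:2](=[CH2:5])[CH2:4][CH2:6][CH:3]=[CH2:8])cc1`. The step drawn here, read from left to right, is a Cope rearrangement. Read along the chain, the reactant runs C4, C2, C5, C8, C3, C6. C4 is a terminal methylene carbon joined by a double bond to C2, and C2 bears the aryl group and no hydrogen. C5 and C8 are two methylene carbons, linked by the single bond that separates the two alkene units. C3 bears one hydrogen and is joined by a double bond to C6, the second terminal methylene carbon. The two ends of the chain are the atoms that meet: C6-C4 forms. The single bond between the two methylene carbons is lost: C8-C5 breaks. C5-C2 rises to a double bond and C3-C8 rises to a double bond; C6-C3 drops to a single bond and C2-C4 drops to a single bond. At the saddle point the six reacting atoms form a ring with a chair shape. The bonds of the phenol ring and the hydroxyl group stand outside this change. The product has C6-C4 as its new bond between two methylene carbons; C2 still bears the aryl group and now carries C5 as a terminal methylene carbon, and C3 still bears its hydrogen and now carries C8 as a terminal methylene carbon. Its plain structure is that of the reactant, and the labels alone tell the two apart. Barriers from the reactant at its lowest located minimum, in electronic energy, in the gas phase, on geometries optimised at B3LYP-D3(BJ)/def2-SVP. 30.3 kcal/mol at B3LYP-D3(BJ)/def2-SVP, 31.9 kcal/mol at B3LYP-D3(BJ)/def2-TZVP: this step's barrier moves by +1.6 kcal/mol between the two. That move has a median of -0.3 kcal/mol in its class (506 steps computed alike) and runs from -1.0 kcal/mol to +0.7 kcal/mol in eight of ten: this step lies over the upper end of that span. A small median move, -0.3 kcal/mol: on a next step of this class computed alike allow for 1.0 kcal/mol around the barrier at B3LYP-D3(BJ)/def2-SVP with the median added: so near the sum came to the barrier at B3LYP-D3(BJ)/def2-TZVP in eight of ten or more of these steps. For this step the sum did not come within the allowance: 30.0 kcal/mol, 1.9 kcal/mol from its barrier at B3LYP-D3(BJ)/def2-TZVP.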